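Question: in `Clc1ccc([S@:6]([CH2:1][CH:8]=[CH2:2])=[O:9])cc1>>Clc1ccc([S:6][O:9][CH2:2][CH:8]=[CH2:1])cc1`, which bonds change between the labelled atoms, how far does the barrier of this step depend on the kind of calculation, and what allowance does that leave for a next step of its class?

As drawn, S6 of the reactant `[CH2:2]=[CH:8][CH2:1][S@:6](=[O:9])c1ccc(Cl)cc1` is a stereocentre and bears three groups: O9 by a double bond, a para-chlorophenyl ring, and an allyl group by its methylene end C1. The allyl chain runs from C1 through the methine carbon C8 to the terminal methylene carbon C2, and the carbon-carbon double bond of the reactant joins C8 and C2. The aryl ring and its chlorine stand outside the bond changes, and the bond from the ring to S6 stays in place.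

As drawn, from left to right, this step is a [2,3]-sigmatropic rearrangement of an allylic sulfoxide or selenoxide (the Mislow-Evans type).

Five bonds change, all among S6, O9, C1, C8 and C2. The new bond C2-O9 forms between the terminal alkene carbon and the oxygen. C1-S6 breaks. C8-C1 rises to a double bond, and C2-C8 drops to a single bond. S6-O9 drops to a single bond. At the saddle point the reacting atoms form a ring of five atoms. In the product `[CH2:1]=[CH:8][CH2:2][O:9][S:6]c1ccc(Cl)cc1`, S6 bears two groups, O9 and the aryl ring, and the stereocentre of the reactant is gone; C1 is now the terminal methylene carbon.

Electronic energies in the gas phase, barriers from the reactant at its lowest located minimum; both levels on geometries from B3LYP-D3(BJ)/def2-SVP.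

From B3LYP/def2-SVP to B3LYP-D3(BJ)/def2-SVP this step's barrier goes from 11.8 kcal/mol to 11.4 kcal/mol: by -0.4 kcal/mol.

For that change the class's median is -0.8 kcal/mol over 63 steps computed alike; eight of ten lie between -1.4 kcal/mol and 0.0 kcal/mol; this step lies inside that span.

A next step of this class computed alike: its barrier at B3LYP/def2-SVP plus the class's median, give or take 0.8 kcal/mol, is what to expect at B3LYP-D3(BJ)/def2-SVP: it held in eight of ten or more of these steps.

This step's own sum, 11.0 kcal/mol, misses its barrier at B3LYP-D3(BJ)/def2-SVP by 0.4 kcal/mol: within the allowance; with nothing added the two barriers lie 0.4 kcal/mol apart; this step is itself among the 63 steps counted. This step's barrier is better taken from ωB97M-V/def2-TZVP, which on the same geometries gives 23.8 kcal/mol.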